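The forecaster saw the structures, the bonds that change, the level, the medium and what was asked. It saw no number of the calculation: no energy, no length, no bond order. So I start where it started, with the drawing.

Here is the step: `C/[N+:1]([CH2-:9])=[CH:4]/[C:8](C)=O.CN(C)[CH:6]=[CH2:5]>>CN(C)[C@H:6]1[CH2:9][N:1](C)[C@@H:4]([C:8](C)=O)[CH2:5]1`.

The step drawn here, read from left to right, is a 1,3-dipolar cycloaddition of an azomethine ylide to an alkene.

Partner A is `[CH2-:9]/[N+:1](C)=[CH:4]\[C:8](C)=O`, which bears N1, C4, C8 and C9, and partner B is `[CH2:5]=[CH:6]N(C)C`, which bears C5 and C6.

I read the drawing before anything else. N1 carries a positive formal charge and a methyl group. C9 carries a negative formal charge and is a methylene end. N1 is double-bonded to C4, and C4 bears the acetyl group through C8. In partner B, C6 carries the dimethylamino group and is double-bonded to C5, which is also a methylene end. Two bonds form: C4-C5 and C9-C6. C5-C6 and N1-C4 each drop to a single bond. The product holds a five-membered ring.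

Now the forecaster's reasoning. The forecaster reasoned that the dimethylamino group on C6 would push density onto C5. It reasoned that the acetyl group would make C4 the electrophilic end of the dipole, which is probably mistaken: that group stabilizes negative charge on C4, leaving C9 as the likelier electrophilic end. On the forecaster's premise, C5 should reach for C4, and C4-C5 should be comparatively short at the transition state. The pairing of C6 with C9 was thought to be the less favourable one, and C9-C6 should still be long there. The forecaster argued that the dipole would have to give up part of the stabilization from its acetyl group. It judged that this price would enter the barrier. Bond formation should be only moderately advanced at the saddle point. Both fragments should stay close to the reactants, so the transition state should be early.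

I leave that reasoning here and take the path itself. The path has a single stage. I need energies next. Unless the sentence names something else, read every energy as electronic energy with zero-point energy at ωB97M-V/def2-TZVP on geometries from B3LYP-D3(BJ)/def2-SVP in the gas phase and every barrier as measured from the separated molecules.

I begin with what the climb costs the two molecules. The 17.1 kcal/mol of electronic energy to distort partner A, the 11.4 kcal/mol of electronic energy to distort partner B and the electronic interaction energy of -22.0 kcal/mol between them add up to the barrier of 6.5 kcal/mol in electronic energy above the separated molecules at B3LYP-D3(BJ)/def2-SVP in the gas phase. The climb comes out as a barrier of 12.5 kcal/mol in electronic energy with zero-point energy above the separated molecules at ωB97M-V/def2-TZVP//B3LYP-D3(BJ)/def2-SVP in the gas phase. The blind forecast of 11.0 kcal/mol for the barrier in electronic energy with zero-point energy above the separated molecules at ωB97M-V/def2-TZVP//B3LYP-D3(BJ)/def2-SVP in the gas phase proved 1.5 kcal/mol too low, which counts as a hit.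

Then the other end of the step. The step as a whole has a reaction energy that comes to -47.0 kcal/mol in electronic energy with zero-point energy between the separate, relaxed molecules of the two sides at ωB97M-V/def2-TZVP//B3LYP-D3(BJ)/def2-SVP in the gas phase.

Now the orbitals. The gap from the HOMO of partner A to the LUMO of partner B at B3LYP-D3(BJ)/def2-SVP, 6.3 eV, is larger than the gap from the HOMO of partner B to the LUMO of partner A at B3LYP-D3(BJ)/def2-SVP, 4.0 eV.

Geometry comes next, one new bond at a time. I take C4-C5. The saddle point has a C4-C5 distance of 2.34 Å at the transition state. The forecast of 2.18 Å for C4-C5 proved 0.16 Å too short.

Then C9-C6. The optimised structure has a C9-C6 distance of 2.19 Å. The forecast of 2.55 Å for C9-C6 proved 0.36 Å too long.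

The finished ring carries a C4-C5 distance of 1.56 Å at the product end of the path and a C9-C6 distance of 1.56 Å.

How far have the bonds come at the saddle point? Bond orders are Wiberg bond orders in the IAO basis and charges are IAO charges, at B3LYP-D3(BJ)/def2-SVP. In that structure I read C4-C5 with a bond order of 0.31 at the transition state and C9-C6 with a bond order of 0.41. Among the bonds already drawn, I find C5-C6 with a bond order of 1.42, C4-C8 with a bond order of 1.14 and C9-N1 with a bond order of 1.27. C4-C5 has covered 32% of the way to its product bond order, and C9-C6 has covered 43% of the way to its product bond order. The two forming bonds have made 38% of their change in bond order on average. The blind forecast that the transition state would be early holds: the transition state is early.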